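Student: When somebody quotes the barrier of this cycloaddition, which number do they mean?

Tutor: Let us look at the molecules before any number. The diene is `Br/[CH:9]=[CH:5]/[CH:4]=[CH2:1]`, a chain of four carbons with a bromine on C9 and a plain methylene end at C1. Its partner is `C[C:2]1=[CH:8]CCC1=O`, a ring of five atoms whose double bond C8-C2 stands next to the ketone carbon; C2 bears a methyl group and C8 bears a hydrogen. In the product `C[C@:2]12C(=O)CC[C@H:8]1[CH2:1][CH:4]=[CH:5][C@H:9]2Br` the bonds C1-C8 and C9-C2 are new bonds. C4-C5 rises to a double bond, while C1-C4, C5-C9 and C8-C2 drop to single bonds. C2 ends up with four carbon neighbours, next to the carbon that holds the bromine. At the transition state the reacting atoms form a ring of six atoms, and its shape is endo.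

From the structures alone, the forecaster reasoned that the ketone should make the ring's double bond a willing partner for the diene. It thought that the bromine would help the diene only weakly. The forecaster argued that the methyl group on C2 would make the approach of the bromine-bearing end harder, and that it would also dull the pull of the enone. For the reaction energy it expected the trade of two pi bonds for two sigma bonds to pay well. The forecaster thought that the fused product and the lost conjugation with the ketone would trim that gain.

Now a convention is needed: the level is ωB97M-V/def2-TZVP//B3LYP-D3(BJ)/def2-SVP in the gas phase and the energies are given in electronic energy, unless something else is named; a barrier is counted from the separated molecules. On that footing the saddle point has a barrier in electronic energy above the separated molecules at ωB97M-V/def2-TZVP//B3LYP-D3(BJ)/def2-SVP in the gas phase that comes to 21.1 kcal/mol. The blind forecast of 27.0 kcal/mol for the barrier in electronic energy above the separated molecules at ωB97M-V/def2-TZVP//B3LYP-D3(BJ)/def2-SVP in the gas phase came out 5.9 kcal/mol too high. For the two sides of the reaction the calculation finds a reaction energy in electronic energy between the separate, relaxed molecules of the two sides at ωB97M-V/def2-TZVP//B3LYP-D3(BJ)/def2-SVP in the gas phase that comes to -39.2 kcal/mol. On this quantity, the blind forecast of -31.0 kcal/mol for the reaction energy in electronic energy between the separate, relaxed molecules of the two sides at ωB97M-V/def2-TZVP//B3LYP-D3(BJ)/def2-SVP in the gas phase came out 8.2 kcal/mol too high.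

The same saddle point can be quoted in other kinds of energy. As the next kind, going from electronic energy to electronic energy with zero-point energy at B3LYP-D3(BJ)/def2-SVP in the gas phase raises the barrier, counted from the separated molecules, by 1.9 kcal/mol. For the thermal step, going from electronic energy to enthalpy at B3LYP-D3(BJ)/def2-SVP in the gas phase moves the barrier, counted from the separated molecules, by 0.9 kcal/mol, which counts as about the same. Then comes the free energy, where the computed value is a barrier in free energy (harmonic, 1 atm) above the separated molecules at ωB97M-V/def2-TZVP//B3LYP-D3(BJ)/def2-SVP in the gas phase that comes to 37.2 kcal/mol. With the soft vibrations handled differently one obtains a barrier in free energy (low modes after Grimme, 1 atm) above the separated molecules at ωB97M-V/def2-TZVP//B3LYP-D3(BJ)/def2-SVP in the gas phase that comes to 37.5 kcal/mol. The standard state of a free energy names the concentration or pressure at which every species is taken to be present, and for dissolved species the usual choice is one mole per litre. Quoted that way, this step has a barrier in free energy (harmonic, 1 M) above the separated molecules at ωB97M-V/def2-TZVP//B3LYP-D3(BJ)/def2-SVP in the gas phase that comes to 35.3 kcal/mol.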